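Question: for the step `N#Cc1ccc([C:1]2=[CH:8][C@@H:4]3[CH:3]=[CH:6][C@H:10]2[CH2:7][CH2:11]3)cc1>>N#Cc1ccc(-[c:1]2[cH:8][cH:4][cH:3][cH:6][cH:10]2)cc1.[CH2:7]=[CH2:11]`, how high is the barrier, and how far does that number differ from one level of theory to another?

Answer: two bonds have to break, C4-C11 and C10-C7, and no new bond between unbonded atoms has to be made. C4 and C10 are the two bridgehead carbons of the reactant, and C7 and C11 are the two methylene carbons of the saturated bridge. C7-C11 rises to a double bond, and these two carbons leave as ethene. The six-membered ring of C1, C8, C4, C3, C6 and C10 becomes the arene. C4-C8, C4-C3, C1-C10 and C10-C6 gain double-bond character, and C8-C1 and C6-C3, drawn as double bonds on the left, end up as ring bonds of the arene on the right. The aryl group with the cyano group stands on C1 on both sides. The step drawn here, read from left to right, is a retro-Diels-Alder loss of an alkene from a bicyclooctadiene to an arene.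

The saddle point and the minima on both sides were optimised at B3LYP-D3(BJ)/def2-SVP, and every other level is a single point on those geometries. How high does the saddle point lie above the reactant? How far does each other level move that number? And what does the reaction energy come to? The level is B3LYP-D3(BJ)/def2-SVP in the gas phase and the energies are given in electronic energy, unless something else is named; a barrier is counted from the reactant at its lowest located minimum.

The shifts come ahead of the barriers themselves. Begin with a change of basis set alone: set against B3LYP-D3(BJ)/def2-SVP, B3LYP-D3(BJ)/6-31G(d)//B3LYP-D3(BJ)/def2-SVP moves the barrier, counted from the reactant at its lowest located minimum, by 0.1 kcal/mol, which counts as about the same, both in electronic energy in the gas phase. Next comes a different functional on the original basis set: set against B3LYP-D3(BJ)/def2-SVP, ωB97X-D/def2-SVP//B3LYP-D3(BJ)/def2-SVP raises the barrier, counted from the reactant at its lowest located minimum, by 8.8 kcal/mol, both in electronic energy in the gas phase. The same functional then appears on another basis set: set against B3LYP-D3(BJ)/def2-SVP, ωB97X-D/def2-TZVP//B3LYP-D3(BJ)/def2-SVP raises the barrier, counted from the reactant at its lowest located minimum, by 6.5 kcal/mol, both in electronic energy in the gas phase. The remaining level differs in both parts of its name: set against B3LYP-D3(BJ)/def2-SVP, M06-2X/def2-TZVP//B3LYP-D3(BJ)/def2-SVP raises the barrier, counted from the reactant at its lowest located minimum, by 3.2 kcal/mol, both in electronic energy in the gas phase.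

Now the barriers, in the same order of levels. The reference for all these shifts is a barrier in electronic energy above the reactant at its lowest located minimum at B3LYP-D3(BJ)/def2-SVP in the gas phase that comes to 29.3 kcal/mol. With the basis set exchanged, the calculation gives a barrier in electronic energy above the reactant at its lowest located minimum at B3LYP-D3(BJ)/6-31G(d)//B3LYP-D3(BJ)/def2-SVP in the gas phase that comes to 29.2 kcal/mol. The next level brings a barrier in electronic energy above the reactant at its lowest located minimum at ωB97X-D/def2-SVP//B3LYP-D3(BJ)/def2-SVP in the gas phase that comes to 38.1 kcal/mol. Its partner on the other basis set brings a barrier in electronic energy above the reactant at its lowest located minimum at ωB97X-D/def2-TZVP//B3LYP-D3(BJ)/def2-SVP in the gas phase that comes to 35.9 kcal/mol. The remaining level closes the series with a barrier in electronic energy above the reactant at its lowest located minimum at M06-2X/def2-TZVP//B3LYP-D3(BJ)/def2-SVP in the gas phase that comes to 32.5 kcal/mol.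

The reaction energies take the same order. The step starts from a -1.5 kcal/mol reaction energy in electronic energy between the separate, relaxed molecules of the two sides at B3LYP-D3(BJ)/def2-SVP in the gas phase. With the basis set exchanged, the entry is a -1.3 kcal/mol reaction energy in electronic energy between the separate, relaxed molecules of the two sides at B3LYP-D3(BJ)/6-31G(d)//B3LYP-D3(BJ)/def2-SVP in the gas phase. Next comes a 5.3 kcal/mol reaction energy in electronic energy between the separate, relaxed molecules of the two sides at ωB97X-D/def2-SVP//B3LYP-D3(BJ)/def2-SVP in the gas phase. Then stands a -0.1 kcal/mol reaction energy in electronic energy between the separate, relaxed molecules of the two sides at ωB97X-D/def2-TZVP//B3LYP-D3(BJ)/def2-SVP in the gas phase. The series ends with a -1.1 kcal/mol reaction energy in electronic energy between the separate, relaxed molecules of the two sides at M06-2X/def2-TZVP//B3LYP-D3(BJ)/def2-SVP in the gas phase.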